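Student: How close can someone get to the barrier and the transition state geometry of this step with nothing but the drawn structures?

Let us start with what the forecaster could see. It had the two reactants and the product, `C[CH:6]=O.[H]/[N:3]=[CH:2]/[N:5]=[C:1]=O>>C[C:6](=O)[C:1](=O)/[N:5]=[CH:2]\[NH2:3]`, the list of bonds that change, and the level and medium that were asked about. It had no energy, no length and no bond order from the calculation. For names, partner A is `C[CH:6]=O`, which bears C6 and H6, and partner B is `[H]/[N:3]=[CH:2]/[N:5]=[C:1]=O`, which bears C1, C2, N3 and N5.

The drawing itself says this. C6 carries H6, a methyl group and a carbonyl oxygen. In the product the former H6 stands on N3, the terminal nitrogen of the other molecule, and C6 is joined to C1, the carbon between N5 and oxygen. C1-C6 forms, N3-H6 forms and C6-H6 breaks. The reacting atoms C6, C1, N5, C2, N3 and H6 make up a ring of six atoms at the transition state.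

Now the forecast. The forecaster pictured a handover of H6 to N3 while C6 attaches to C1, all within that ring. It thought that C1 would accept the new bond readily. The forecaster judged the cleavage of C6-H6 to be the costly part, since it thought this bond strong and its hydrogen not especially acidic. It reasoned that moving a hydrogen and a heavy-atom bond in one ring would keep the barrier from being small. For the geometry, the forecaster expected the breaking bond to be clearly stretched and the forming carbon-carbon bond to be still long. The forecaster reasoned that an energy-releasing reaction with a demanding hydrogen transfer should put the transition state about midway.

Then the calculation, beginning with the geometry. The optimised saddle point has C1-C6 at 2.25 Å at the transition state, against C1-C6 at 1.54 Å at the product end of the path. On this distance, the blind forecast of 2.10 Å for C1-C6 at the transition state was 0.15 Å too short, which counts as a hit. The bond that gives up the hydrogen is found as C6-H6 at 1.44 Å, coming from C6-H6 at 1.12 Å at the reactant end of the path. The blind forecast of 1.35 Å for C6-H6 at the transition state was 0.09 Å too short, which counts as a hit. The receiving nitrogen shows N3-H6 at 1.27 Å.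

A word on conventions for what comes next: the charges are IAO charges and the bond orders are of Wiberg's kind, in the IAO basis, at B3LYP-D3(BJ)/def2-SVP. In these terms, C1-C6 has made 28% of its change in bond order at the transition state, N3-H6 has made 56% of its change in bond order, and C6-H6 has made 57% of its change in bond order. On average the three forming and breaking bonds stand at 47% of their change in bond order. As to where the saddle point lies along the way, the blind forecast that the transition state would be central holds: this is a central transition state.

Last, the energy. Here, unless something else is named, an energy here is an electronic energy at ωB97M-V/def2-TZVP on geometries from B3LYP-D3(BJ)/def2-SVP in the gas phase, and a barrier is counted from the separated molecules. Splitting the climb between the two molecules, the 24.6 kcal/mol of electronic energy to distort partner A, the 18.8 kcal/mol of electronic energy to distort partner B and the electronic interaction energy of -7.7 kcal/mol between them add up to the barrier of 35.7 kcal/mol in electronic energy above the separated molecules at B3LYP-D3(BJ)/def2-SVP in the gas phase. With the larger basis the computed result is a 42.6 kcal/mol barrier in electronic energy above the separated molecules at ωB97M-V/def2-TZVP//B3LYP-D3(BJ)/def2-SVP in the gas phase. Regarding that height, the blind forecast of 31.0 kcal/mol for the barrier in electronic energy above the separated molecules at ωB97M-V/def2-TZVP//B3LYP-D3(BJ)/def2-SVP in the gas phase was 11.6 kcal/mol too low.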